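`CCc1ccc[c:6](-[c:9]2[n:1][o:7][c:4](=O)[o:2]2)c1`

C9 is a carbon of a five-membered ring, and it carries an aryl ring through C6. That aryl ring has an ethyl group meta to C6. Next to C9 in the ring stand N1 and O2. N1 is joined to O7, and C4, bearing a carbonyl oxygen, bridges O7 and O2. The reaction as drawn is `CCc1ccc[c:6](-[c:9]2[n:1][o:7][c:4](=O)[o:2]2)c1>>CCc1ccc[c:6]([N:1]=[C:9]=[O:2])c1.O=[C:4]=[O:7]`.

As drawn, from left to right, this step is a loss of carbon dioxide from a dioxazolone to an isocyanate (the Lossen type).

Which bonds change? C6-N1 forms, and C6-C9, N1-O7 and C4-O2 break. C9-O2 rises to a double bond. O7-C4 rises to a double bond as well. The aryl ring thereby moves from C9 to N1, and carbon dioxide leaves with C4 and O7.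

How high should the climb be? From the structures one would expect the N1-O7 bond, the weakest link, to stretch and open the process. The forecaster pictured the aryl group sliding to the nitrogen in the same transition state. It reasoned that the electron-rich aryl group and its mildly donating ethyl substituent would help carry the positive charge on C6. The forecaster argued that breaking a nitrogen-oxygen bond and a carbon-oxygen bond together would cost energy. It expected only partial compensation from the forming carbon-nitrogen bond and the new carbon-oxygen double bonds.

And where should the step end? The forecaster reasoned that carbon dioxide and an aryl isocyanate would be very stable products. It expected them to replace a ring with a weak nitrogen-oxygen bond. The forecaster concluded that the gain in bond strength would carry the reaction downhill.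

What height does the saddle point have? One convention comes first: energies are given in electronic energy at ωB97M-V/def2-TZVP//B3LYP-D3(BJ)/def2-SVP in the gas phase, unless something else is named, and a barrier is counted from the reactant at its lowest located minimum. The calculation finds a 45.1 kcal/mol barrier in electronic energy above the reactant at its lowest located minimum at ωB97M-V/def2-TZVP//B3LYP-D3(BJ)/def2-SVP in the gas phase. The blind forecast of 33.0 kcal/mol for the barrier in electronic energy above the reactant at its lowest located minimum at ωB97M-V/def2-TZVP//B3LYP-D3(BJ)/def2-SVP in the gas phase was 12.1 kcal/mol too low.

What does the barrier become in other kinds of energy? Zero-point energy is the vibrational energy that a molecule keeps even at absolute zero. Counting it brings a 41.8 kcal/mol barrier in electronic energy with zero-point energy above the reactant at its lowest located minimum at ωB97M-V/def2-TZVP//B3LYP-D3(BJ)/def2-SVP in the gas phase. Enthalpy brings a 42.6 kcal/mol barrier in enthalpy above the reactant at its lowest located minimum at ωB97M-V/def2-TZVP//B3LYP-D3(BJ)/def2-SVP in the gas phase. Free energy brings a 39.9 kcal/mol barrier in free energy (harmonic, 1 atm) above the reactant at its lowest located minimum at ωB97M-V/def2-TZVP//B3LYP-D3(BJ)/def2-SVP in the gas phase. The treatment of low modes gives a 40.7 kcal/mol barrier in free energy (low modes after Grimme, 1 atm) above the reactant at its lowest located minimum at ωB97M-V/def2-TZVP//B3LYP-D3(BJ)/def2-SVP in the gas phase. Last comes the standard state, with a 39.9 kcal/mol barrier in free energy (harmonic, 1 M) above the reactant at its lowest located minimum at ωB97M-V/def2-TZVP//B3LYP-D3(BJ)/def2-SVP in the gas phase and a 40.7 kcal/mol barrier in free energy (low modes after Grimme, 1 M) above the reactant at its lowest located minimum at ωB97M-V/def2-TZVP//B3LYP-D3(BJ)/def2-SVP in the gas phase.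

Where does the step lead? The step ends with a reaction energy of -40.4 kcal/mol in electronic energy between the minima at the two ends of the path at ωB97M-V/def2-TZVP//B3LYP-D3(BJ)/def2-SVP in the gas phase. The same path has a reaction energy of -45.4 kcal/mol in electronic energy between the minima at the two ends of the path at B3LYP-D3(BJ)/def2-SVP in the gas phase. The separate molecules have a reaction energy of -37.7 kcal/mol in electronic energy between the separate, relaxed molecules of the two sides at ωB97M-V/def2-TZVP//B3LYP-D3(BJ)/def2-SVP in the gas phase. The blind forecast of -55.0 kcal/mol for the reaction energy in electronic energy between the separate, relaxed molecules of the two sides at ωB97M-V/def2-TZVP//B3LYP-D3(BJ)/def2-SVP in the gas phase was 17.3 kcal/mol too low.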